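`C[C:2]1=[CH:7][CH2:4][S:10](=O)(=O)[CH2:5][CH:9]=[C:3]1C#N>>C/[C:2]([CH:7]=[CH2:4])=[C:3](\C#N)[CH:9]=[CH2:5].O=[S:10]=O`

`C[C:2]1=[CH:7][CH2:4][S:10](=O)(=O)[CH2:5][CH:9]=[C:3]1C(F)(F)F>>C/[C:2]([CH:7]=[CH2:4])=[C:3](\C(F)(F)F)[CH:9]=[CH2:5].O=[S:10]=O`

Each of the two reactions drawn here, read from left to right, is a cheletropic loss of sulfur dioxide from a 2,7-dihydrothiepine 1,1-dioxide to a hexa-1,3,5-triene whose middle double bond is cis along the chain.

The single change between the two structures: the cyano member carries a cyano group on C3, and the trifluoromethyl member carries a trifluoromethyl group on that same atom. Each reactant is a seven-membered ring of one sulfur and six carbons. Going round it: C2, C7, C4, S10, C5, C9, C3. S10 is the sulfone sulfur with its two oxygens, flanked by the methylene carbons C4 and C5. The ring double bonds are C7-C2 and C3-C9, and C2 bears a methyl group. In both reactions C4-S10 breaks and C5-S10 breaks; no new bond joins two atoms that were unbonded. Along the carbons, C4-C7, C2-C3 and C9-C5 each rise to a double bond, while C7-C2 and C3-C9 each drop to a single bond. The changed group sits further off from the breaking bonds: C3 is joined to C9, and C9 to C5, which is the nearest atom that loses its bond to S10. The products are the open chain C4, C7, C2, C3, C9, C5, still carrying the methyl group on C2 and the changed group on C3, and sulfur dioxide.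

Electronic energy and the level B3LYP-D3(BJ)/def2-SVP hold for every barrier here; both media are asked on one set of geometries, optimised in the gas phase; a barrier means, for both members, the height above the reactant at its lowest located minimum; gaps of 1.0 kcal/mol or less are left uncalled.

The cyano member comes to a barrier of 21.3 kcal/mol in the gas phase, the trifluoromethyl member to one of 23.5 kcal/mol, a gap of 2.2 kcal/mol with the cyano member as the lower.

In a conductor-like polarizable continuum model of acetonitrile one finds a barrier of 22.5 kcal/mol for the cyano member and of 24.7 kcal/mol for the trifluoromethyl member; the gap is 2.2 kcal/mol, and the lower barrier is the cyano member's.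

Set against the gas phase, the conductor-like model of acetonitrile moves the cyano member's barrier by +1.2 kcal/mol and the trifluoromethyl member's by +1.2 kcal/mol: taken as the trifluoromethyl member's barrier less the cyano member's, the gap is +2.2 kcal/mol before the change and after, no move to the tenth.

Taking the counted pairs of the class together, 128 pairs of 92 reactions, a gap moves by 0.3 kcal/mol in the median where a barrier moves by 1.2 kcal/mol (sizes alone), and by 0.6 kcal/mol or less in eight pairs of ten; counted over the 67 pairs whose gap is called in the gas phase: the same order in the conductor-like model of acetonitrile in 61, the other order in none, too close to call in 6; the count holds this pair too.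

When a further pair of the class is taken up, carry the gap over from the gas phase to the conductor-like model of acetonitrile unchanged and allow 0.6 kcal/mol, which covers eight cases of ten; a single barrier is another matter: its median move, 1.2 kcal/mol, is at least twice the gap's, 0.3 kcal/mol; none of these numbers says how accurate the continuum model is.

The gap of this pair moves by 0.0 kcal/mol, which lies within the 0.6 kcal/mol of eight in ten; the pair's order holds: the cyano member has the lower barrier in the gas phase and in the conductor-like model of acetonitrile.

How often such an estimate holds was counted on some computed cases of the class; for further cases it may hold less often.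

The gas-phase barriers are better taken from ωB97M-V/def2-TZVP, which on the same geometries gives 37.7 kcal/mol for the cyano member and 40.3 kcal/mol for the trifluoromethyl member.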